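Two bonds have to break and two have to form in `CC(C)(C)c1cc[nH:7][c:3](=[O:1])n1.[OH2:6]>>CC(C)(C)c1cc[n:7][c:3]([OH:1])n1.[OH2:6]`: H7-N7 and O6-H6 break, H7-O6 and O1-H6 form. The step drawn here, read from left to right, is a tautomerisation by a 1,3-proton shift over one relay molecule. Start with the drawing. The six-membered ring holds two nitrogens, N7 and a second one, with C3 between them, and a tert-butyl group stands on the ring carbon next to that second nitrogen. On the left N7 carries H7, and C3 carries O1 through a double bond. The water molecule brings O6 and H6. On the right the former H7 sits on O6, the former H6 sits on O1, and N7 has lost its hydrogen. C3-O1 drops to a single bond. H7 ends on O6 and H6 ends on O1, so the hydrogen that O1 gains is a different atom from the one that N7 gives up. The three atoms N7, C3 and O1 stand in a row, and O6 is the relay between the two ends of that row.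

For anyone planning around this step, three things remain open: where the transition state lies, how high it stands, and whether the four bonds move as a group or one after another. For the numbers that come next, unless something else is named, an energy here is an electronic energy at B3LYP-D3(BJ)/ma-def2-SVP (with p functions on hydrogen) in a conductor-like polarizable continuum model of water, and a barrier is counted from the complex of the two partners; the geometries were optimised in that medium too. The bond orders are of Wiberg's kind, in the IAO basis and the charges are IAO charges.

The two hydrogens that have to move are H7 and H6, and in the calculation the point at 26% of the stretch of the path in which the bonds change has an electronic energy at B3LYP-D3(BJ)/ma-def2-SVP (with p functions on hydrogen) in a conductor-like polarizable continuum model of water of 4.5 kcal/mol above the complex of the two partners, with 1.62 Å for H7-O6 (bond order 0.13), 1.55 Å for O1-H6 (0.18), 1.04 Å for H7-N7 (0.75), 1.00 Å for O6-H6 (0.70).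

Where does the transition state lie? The transition state comes at 54% of the stretch of the path in which the bonds change. How far have the four bonds come there? Early or late is judged here by the bond orders: on average the four forming and breaking bonds have come 53% of their way at the transition state (early under 40%, late over 60%), which makes it central; the place on the way, in per cent of the stretch, is a second measure. How high is it? The calculation puts the climb at a barrier of 16.2 kcal/mol in electronic energy above the complex of the two partners at B3LYP-D3(BJ)/ma-def2-SVP (with p functions on hydrogen) in a conductor-like polarizable continuum model of water. Beside it stands a barrier of 17.2 kcal/mol in electronic energy above the complex of the two partners at ωB97M-V/def2-TZVP//B3LYP-D3(BJ)/ma-def2-SVP (with p functions on hydrogen) in a conductor-like polarizable continuum model of water.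

Do the two new bonds to hydrogen change together or one after the other, and what of the two bonds that break? Along the path O1-H6 and H7-O6 change together. For the pair that breaks, along the path O6-H6 and H7-N7 change together. The path runs in one stage.

Now N7 and O6 are the atoms to look at, each giving up a hydrogen, and in the calculation the point at 74% of the stretch of the path in which the bonds change has an electronic energy at B3LYP-D3(BJ)/ma-def2-SVP (with p functions on hydrogen) in a conductor-like polarizable continuum model of water of 9.5 kcal/mol above the complex of the two partners, with 1.01 Å for H7-O6 (bond order 0.66), 1.02 Å for O1-H6 (0.65), 1.57 Å for H7-N7 (0.22), 1.50 Å for O6-H6 (0.21).

The point at 74% of that stretch is not the path's end: its energy stands 3.9 kcal/mol above the minimum at the product end of the path. The step comes with a reaction energy of 5.6 kcal/mol in electronic energy between the minima at the two ends of the path at B3LYP-D3(BJ)/ma-def2-SVP (with p functions on hydrogen) in a conductor-like polarizable continuum model of water.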